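The drawn structure is `Cc1cccc(-n2ncc3c(O)nc(-[n:3]4nc(C)c[c:4]4[NH:2][C:5](=[O:1])[c:6]4oc5ccccc5[cH:8]4)nc32)c1`. Starting at the methylphenyl ring, the path enters the fused pyrazolopyrimidine through a pyrazole nitrogen, passes the hydroxyl-bearing pyrimidine ring, and reaches N3 of a methylpyrazole. C4 of that ring bears N2, which holds H2 and the carbonyl carbon C5, and C5 carries O1 and, through C6, the benzofuran. The moving part is the C5-N2 bond. No bond forms or breaks: this is a turn about the carbon-nitrogen bond in an N-aryl amide. H2 and C4 trade places: H2 is on the side of O1 in the starting form, C4 in the final form. Energies and structures come from OrbMol v2 (a neural network potential).

The forecaster read the starting form as the less favoured arrangement of a secondary amide, with C4 opposite O1, crowded between the ring systems, and with the carbonyl and N2-H2 dipoles poorly arranged. The final form looked like the usual arrangement and clearly lower in energy, for the crowding was relieved and H2 gained a weak contact with the furan oxygen. The attraction of H2 to the pyrimidine nitrogen next to the pyrazole was available in both forms, and the forecaster let it largely cancel. The barrier was traced to breaking the overlap of the lone pair on N2 with the carbonyl, an overlap already weakened by the electron-poor pyrazole and by conjugation of the carbonyl with the benzofuran. The forecaster therefore took a rotation cost from the final form somewhat below that of a simple amide, then subtracted the energy gap between the forms. At the top of the barrier, N2 was pictured as turning pyramidal while the hydrogen bond to the pyrimidine nitrogen partly survived, giving a little further help. The C5-N2 axis was pictured as stretching towards a single bond there.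

The potential stands in for ωB97M-V with def2-TZVPD. The calculated path begins with the angles around the moving bond. The dihedral angle O1-C5-N2-H2 runs from about 10° in the starting form to 69° at the top of the barrier and to about 170° in the final form. At the top of the barrier the torsion angle O1-C5-N2-C4 comes to -64°; it is about -160° in the starting form and about -5° in the final form. At the top of the barrier H2 and C4 straddle the carbonyl plane and lean toward O1. The tilt about C4-N2, counted from flat, goes from about 25° in the starting form to about 20° at the top of the barrier and to about 0° in the final form. C5-C6 turns as well on the way, and the tilt about C5-C6, counted from flat, moves from about 30° through about 5° at the top of the barrier to about 25°. In the starting form C5-C6 is 1.48 Å, at the top of the barrier 1.46 Å, in the final form 1.49 Å. The angle sum at N2 is 360° in the starting form, about 340° at the top of the barrier and 360° in the final form. Just one of the two paths over the top was calculated. In the starting form C5-N2 is 1.38 Å, at the top of the barrier 1.44 Å, in the final form 1.37 Å. The guess of 1.44 Å for the axis at the transition state met the computed value. Barriers count from the first minimum, in gas-phase electronic energy. The rotation crosses a 9.0 kcal/mol barrier. The barrier rests on a single initial conformer. The step ends 5.0 kcal/mol below its start, leaving a barrier of 14.0 kcal/mol for the way back. On the barrier the forecaster named 12.5 kcal/mol, which is 3.5 kcal/mol too high. For end minus start the guess, -5.0 kcal/mol, equals what was computed.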